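The forecaster saw only the drawn structures, the bonds that change, the level and the medium; no energy, length or bond order from the calculation was available to it. The reaction is `[CH:4]#[N+:2][NH-:3].CO[C:5](C)=[CH2:9]>>CO[C@@:5]1(C)[NH:3][N:2]=[CH:4][CH2:9]1`, and partner A is `[CH:4]#[N+:2][NH-:3]`, which bears N2, N3 and C4, and partner B is `[CH2:9]=[C:5](C)OC`, which bears C5 and C9. As drawn, C4 is a terminal carbon bearing one hydrogen, N2 in the middle carries the formal positive charge, and N3 at the other end carries the formal negative charge. In the other molecule C5 bears a methyl and a methoxy group, while C9 is a plain methylene end. The new bonds C4-C9 and N3-C5 close a ring of five atoms in the product `CO[C@]1(C)CC=NN1`.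

The forecaster reasoned that the methoxy group pushes electron density onto C9 and that the positive central nitrogen leaves C4 short of electrons. The carbon-carbon bond was therefore expected to be the shorter of the two at the saddle point. The forecaster argued that positive character developing on C5 would be steadied by the oxygen lone pair, so that the nitrogen-carbon bond could stay long. For the barrier, the forecaster assumed a small intrinsic cost in enthalpy that the methoxy group should reduce further. It reasoned that bringing two free molecules into one would add an entropic cost on top. The forecaster thought the reaction would release much energy, and with both new bonds still long it expected the saddle point to lie early on the path.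

Geometry comes before energy. The optimised saddle point has C4-C9 at 2.18 Å at the transition state, against C4-C9 at 1.51 Å at the product end of the path. For this carbon-carbon contact, the blind forecast of 2.15 Å for C4-C9 at the transition state came out 0.03 Å too short, which counts as a hit. The second contact appears as N3-C5 at 2.71 Å, and the path finishes with N3-C5 at 1.47 Å at the product end of the path. On the nitrogen-carbon distance, the blind forecast of 2.45 Å for N3-C5 at the transition state came out 0.26 Å too short.

How far has the bonding come at this point? For the following figures, bond orders are Wiberg bond orders in the IAO basis and charges are IAO charges, at B3LYP-D3(BJ)/def2-SVP. In these terms C4-C9 stands at 30% of its change in bond order at the transition state, whereas N3-C5 stands at 12% of its change in bond order. On average the two forming bonds stand at 21% of their change in bond order. As to the place of the saddle point on the path, the blind forecast that the transition state would be early holds: this is an early transition state.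

Charge moves between the two molecules as well: partner A has taken up 0.14 e of charge at the transition state. The frontier orbitals can be set beside this, since the gap from the HOMO of partner B to the LUMO of partner A at B3LYP-D3(BJ)/def2-SVP, 5.5 eV, is smaller than the gap from the HOMO of partner A to the LUMO of partner B at B3LYP-D3(BJ)/def2-SVP, 7.5 eV.

The energies remain. By convention, the level is ωB97M-V/def2-TZVP//B3LYP-D3(BJ)/def2-SVP in the gas phase and the energies are given in free energy (harmonic, 1 M), unless something else is named; a barrier is counted from the separated molecules. The whole change from the two molecules to the ring is a reaction energy in free energy (harmonic, 1 M) between the separate, relaxed molecules of the two sides at ωB97M-V/def2-TZVP//B3LYP-D3(BJ)/def2-SVP in the gas phase that comes to -51.2 kcal/mol. Splitting the electronic climb into its parts, the 13.4 kcal/mol of electronic energy to distort partner A, the 4.7 kcal/mol of electronic energy to distort partner B and the electronic interaction energy of -11.9 kcal/mol between them add up to the barrier of 6.2 kcal/mol in electronic energy above the separated molecules at B3LYP-D3(BJ)/def2-SVP in the gas phase. The calculation arrives at a barrier in free energy (harmonic, 1 M) above the separated molecules at ωB97M-V/def2-TZVP//B3LYP-D3(BJ)/def2-SVP in the gas phase that comes to 20.0 kcal/mol. The blind forecast of 15.0 kcal/mol for the barrier in free energy (harmonic, 1 M) above the separated molecules at ωB97M-V/def2-TZVP//B3LYP-D3(BJ)/def2-SVP in the gas phase came out 5.0 kcal/mol too low.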